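I begin with the bonds, reading them off `O=C(C(F)(F)F)/[CH:1]=[S+:6]/[O-:3].COC(=O)C[C:2]#[CH:7]>>COC(=O)C[C:2]1=[CH:7][O:3][S:6][C@@H:1]1C(=O)C(F)(F)F`. C1-C2 forms. O3-C7 forms. C1-S6 drops to a single bond. C2-C7 drops to a double bond. The new ring holds C1, C2, C7, O3 and S6, five atoms in all. C1 carries the carbonyl group with the trifluoromethyl group on it. C2 carries the methylene that leads to the ester group.

As drawn, from left to right, this step is a 1,3-dipolar cycloaddition of a sulfine (a thiocarbonyl oxide) to an alkyne. This sulfine has two forms, and this step starts from the one with the larger group on carbon across from the oxygen; its barrier and reaction energy count from that form alone.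

Now I set out what is open. How high is the barrier of this step? In which kind of energy do I quote it? From which zero do I count it? Where does the step end up?

What follows is electronic energy at ωB97M-V/def2-TZVP on geometries from B3LYP-D3(BJ)/def2-SVP in the gas phase, with each barrier counted from the separated molecules, wherever nothing else is named. I start with the bare electronic energy. For the saddle point the calculation gives a barrier that comes to 20.4 kcal/mol above the separated molecules, in electronic energy at ωB97M-V/def2-TZVP//B3LYP-D3(BJ)/def2-SVP in the gas phase.

Now I add the terms one at a time. Zero-point energy goes in next, and I write down a barrier that comes to 21.9 kcal/mol above the separated molecules, in electronic energy with zero-point energy at ωB97M-V/def2-TZVP//B3LYP-D3(BJ)/def2-SVP in the gas phase. Enthalpy is my next stop, and there I have a barrier that comes to 21.0 kcal/mol above the separated molecules, in enthalpy at ωB97M-V/def2-TZVP//B3LYP-D3(BJ)/def2-SVP in the gas phase. What enters the rate constant of a step is the difference between the saddle point and the reactants in their standard state, taken at a given temperature. I take that kind now and note a barrier that comes to 37.2 kcal/mol above the separated molecules, in free energy (harmonic, 1 atm) at ωB97M-V/def2-TZVP//B3LYP-D3(BJ)/def2-SVP in the gas phase. Two choices remain inside the free energy. The low modes are one, and treating them after Grimme brings me to a barrier that comes to 37.2 kcal/mol above the separated molecules, in free energy (low modes after Grimme, 1 atm) at ωB97M-V/def2-TZVP//B3LYP-D3(BJ)/def2-SVP in the gas phase. The standard state is the other, and I get a barrier that comes to 35.4 kcal/mol above the separated molecules, in free energy (harmonic, 1 M) at ωB97M-V/def2-TZVP//B3LYP-D3(BJ)/def2-SVP in the gas phase. With both choices made, I am at a barrier that comes to 35.3 kcal/mol above the separated molecules, in free energy (low modes after Grimme, 1 M) at ωB97M-V/def2-TZVP//B3LYP-D3(BJ)/def2-SVP in the gas phase.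

Now the zero. Up to here every number counts from the separated molecules. Back in electronic energy, I shift the zero and write a barrier that comes to 29.0 kcal/mol above the complex of the two partners, in electronic energy at ωB97M-V/def2-TZVP//B3LYP-D3(BJ)/def2-SVP in the gas phase. I take free energy again from that zero and hold a barrier that comes to 31.5 kcal/mol above the complex of the two partners, in free energy (harmonic, 1 atm) at ωB97M-V/def2-TZVP//B3LYP-D3(BJ)/def2-SVP in the gas phase. How far apart do the two zeros lie? Counted from the complex of the two partners the barrier in electronic energy at B3LYP-D3(BJ)/def2-SVP in the gas phase is 12.8 kcal/mol higher than counted from the separated molecules. One caution: in a basis of this size each partner borrows the other's basis functions once the two are close, which lowers the complex and the transition state by a few kcal/mol against the separated molecules (basis-set superposition).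

Where does the step lead? The path has a -53.5 kcal/mol reaction energy between the minima at the two ends of the path, in electronic energy at B3LYP-D3(BJ)/def2-SVP in the gas phase. The step has a -46.0 kcal/mol reaction energy between the minima at the two ends of the path, in electronic energy at ωB97M-V/def2-TZVP//B3LYP-D3(BJ)/def2-SVP in the gas phase.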